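Let us begin with the two bonds at stake in `C[C:9](C)(/[CH:7]=[CH:2]/c1cc(F)cc(F)c1)[O:4][C:3]#[N:8]>>C[C:9](C)=[CH:7][C@H:2](c1cc(F)cc(F)c1)[N:8]=[C:3]=[O:4]`: N8-C2 has to form and O4-C9 has to break. The step drawn here, read from left to right, is a [3,3]-sigmatropic rearrangement of an allylic cyanate or thiocyanate to an isocyanate or isothiocyanate. On the board, O4 joins C3 to C9, which carries two methyl groups, and C3 is triply bonded to N8. From C9 the chain runs on through C7 to C2, which bears the difluorophenyl ring. N8 and C2 are the two ends of this chain of six atoms, and at the transition state the reacting atoms form a ring of six. In the same step, C7-C2 drops to a single bond and C9-C7 rises to a double bond; C3-O4 gains double-bond character and C3-N8 drops from a triple to a double bond.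

How high is the saddle point between these two structures? How much does that height depend on the kind of energy we quote? And from which point do we count it?

Let us fix our terms: unless something else is named, an energy here is an electronic energy at ωB97M-V/def2-TZVP on geometries from B3LYP-D3(BJ)/def2-SVP in the gas phase and a barrier is counted from the reactant at its lowest located minimum. On that footing the climb comes out as a barrier of 15.7 kcal/mol in electronic energy above the reactant at its lowest located minimum at ωB97M-V/def2-TZVP//B3LYP-D3(BJ)/def2-SVP in the gas phase.

Zero-point energy is the vibrational energy that a molecule keeps even in its lowest vibrational state. With that term in place, we reach a barrier of 14.5 kcal/mol in electronic energy with zero-point energy above the reactant at its lowest located minimum at ωB97M-V/def2-TZVP//B3LYP-D3(BJ)/def2-SVP in the gas phase. Moving on to enthalpy, we write a barrier of 14.4 kcal/mol in enthalpy above the reactant at its lowest located minimum at ωB97M-V/def2-TZVP//B3LYP-D3(BJ)/def2-SVP in the gas phase. Free energy comes next, and we quote a barrier of 15.0 kcal/mol in free energy (harmonic, 1 atm) above the reactant at its lowest located minimum at ωB97M-V/def2-TZVP//B3LYP-D3(BJ)/def2-SVP in the gas phase. Seen as a shift, going from electronic energy to free energy (harmonic, 1 atm) at B3LYP-D3(BJ)/def2-SVP in the gas phase moves the barrier, counted from the reactant at its lowest located minimum, by 0.7 kcal/mol: the two values count as about the same. Now for the treatment of low modes, where we take a barrier of 14.6 kcal/mol in free energy (low modes after Grimme, 1 atm) above the reactant at its lowest located minimum at ωB97M-V/def2-TZVP//B3LYP-D3(BJ)/def2-SVP in the gas phase. As a shift, going from electronic energy to free energy (low modes after Grimme, 1 atm) at B3LYP-D3(BJ)/def2-SVP in the gas phase lowers the barrier, counted from the reactant at its lowest located minimum, by 1.1 kcal/mol. Changing the standard state gives a barrier of 15.0 kcal/mol in free energy (harmonic, 1 M) above the reactant at its lowest located minimum at ωB97M-V/def2-TZVP//B3LYP-D3(BJ)/def2-SVP in the gas phase. Keeping that standard state and the low-mode treatment, we arrive at a barrier of 14.6 kcal/mol in free energy (low modes after Grimme, 1 M) above the reactant at its lowest located minimum at ωB97M-V/def2-TZVP//B3LYP-D3(BJ)/def2-SVP in the gas phase.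

Now the starting point. Every barrier up to here begins at the reactant at its lowest located minimum. The minimum at the reactant end of the path is a starting point of its own, and from it we find a barrier of 15.7 kcal/mol in electronic energy above the minimum at the reactant end of the path at ωB97M-V/def2-TZVP//B3LYP-D3(BJ)/def2-SVP in the gas phase.

Where does the step lead? The step shows a reaction energy of -24.9 kcal/mol in electronic energy between the minima at the two ends of the path at B3LYP-D3(BJ)/def2-SVP in the gas phase. The calculation finds a reaction energy of -21.2 kcal/mol in electronic energy between the minima at the two ends of the path at ωB97M-V/def2-TZVP//B3LYP-D3(BJ)/def2-SVP in the gas phase.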